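`CCC[C:9]1=[CH:1][C@@H:7](C)[S:8](=O)(=O)[CH2:6]1>>CCC[C:9](/[CH:1]=[CH:7]/C)=[CH2:6].O=[S:8]=O`

`CC(=O)OC[C:9]1=[CH:1][C@H:7](C)[S:8](=O)(=O)[CH2:6]1>>CC(=O)OC[C:9](/[CH:1]=[CH:7]/C)=[CH2:6].O=[S:8]=O`

Each of the two reactions drawn here, read from left to right, is a cheletropic loss of sulfur dioxide from a 3-sulfolene to a diene.

The propyl member and the acetoxymethyl member differ in one group, the substituent on C9: a propyl chain in the first, an acetoxymethyl group in the second. Each reactant is a five-membered ring of one sulfur atom and four carbon atoms. In both, S8 carries two oxygen atoms and is bonded to C7 and C6, C9 and C1 share the ring double bond, C7 bears a methyl group, and C6 is a methylene carbon. In both reactions the bonds C7-S8 and C6-S8 break. C7-C1 rises to a double bond, C9-C6 rises to a double bond, and C1-C9 drops to a single bond. The varied group therefore stands on a carbon that has no bond to sulfur: C9 is an atom of the two ring bonds C1-C9 and C9-C6, and it lies next to C6, one end of a breaking bond. The products are sulfur dioxide, made up of S8 and its two oxygen atoms, and an open-chain diene. The diene has C6 as its methylene end and C7 as its methyl-bearing end, is drawn trans about C7-C1, and keeps the varied group on C9.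

Which barrier is the lower is said only for gaps over 1.0 kcal/mol; the kind of energy and the medium stay the same throughout: electronic energy, in the gas phase; a barrier means, for both members, the height above the reactant at its lowest located minimum; each structure is the one optimised at B3LYP-D3(BJ)/def2-SVP, whatever the level of its energy.

The barriers at M06-2X/def2-TZVP are 31.1 kcal/mol for the propyl member and 28.6 kcal/mol for the acetoxymethyl member; between the two lies a gap of 2.5 kcal/mol, the acetoxymethyl member being the lower.

At ωB97M-V/def2-TZVP the calculation gives 33.3 kcal/mol for the propyl member and 30.7 kcal/mol for the acetoxymethyl member: the acetoxymethyl member has the lower barrier, by 2.6 kcal/mol.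

Set against M06-2X/def2-TZVP, ωB97M-V/def2-TZVP moves the propyl member's barrier by +2.2 kcal/mol and the acetoxymethyl member's by +2.1 kcal/mol; with its sign, as the acetoxymethyl member's barrier less the propyl member's, the gap reads -2.5 kcal/mol and then -2.6 kcal/mol: a move of 0.1 kcal/mol.

Across 397 counted pairs of 293 reactions in this class, a barrier's move has a median size of 2.1 kcal/mol, a gap's move one of 0.2 kcal/mol, and eight of ten gaps move by no more than 0.4 kcal/mol; counted over the 240 pairs whose gap is called at M06-2X/def2-TZVP: the same order at ωB97M-V/def2-TZVP in 227, the other order in none, too close to call in 13; this pair is among those counted.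

For a further pair of this class, the gap at M06-2X/def2-TZVP carries over to ωB97M-V/def2-TZVP as it is, within 0.4 kcal/mol in eight cases of ten; a single barrier is another matter: its median move, 2.1 kcal/mol, is at least twice the gap's, 0.2 kcal/mol; the 0.4 kcal/mol comes from the spread of the gaps' moves and says nothing of the error of either level.

Worked on this pair: a move of 0.1 kcal/mol, within the allowance of 0.4 kcal/mol; and the order stands: the lower barrier is the acetoxymethyl member's at M06-2X/def2-TZVP and at ωB97M-V/def2-TZVP.

How often such an estimate holds was counted on some computed cases of the class; for further cases it may hold less often.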